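Student: I have a long chain with a cyclopropyl group at one end and a double bond at the other. How high is the barrier when it reacts, and where on the path does the transition state lie?

Tutor: Let us take it slowly and start from the drawing, which carries the labels we need: `C(C[CH:3]=[CH2:7])C/[CH:6]=[CH:1]/[CH:9]=[CH:5]/C1CC1>>C1C[C@@H:3]2[CH2:7][C@@H:5](C3CC3)[CH:9]=[CH:1][C@H:6]2C1`.

Walk along the reactant atom by atom. C7 is the methylene end of a terminal double bond, and C3 is its partner in that bond. From C3 a chain of three methylene groups runs to C6. C6, C1, C9 and C5 stand in a row as a diene, with double bonds C6-C1 and C9-C5. C1 and C9 carry only hydrogen, and C5 carries the cyclopropyl group, which stands unchanged in the product.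

Now compare the two sides. The new bonds are C6-C3 and C5-C7, so two bonds form. In the drawing, C1-C9 rises to a double bond, while C6-C1, C9-C5 and C3-C7 each drop to a single bond. The product as drawn holds a five-membered ring fused to a six-membered ring, with one double bond in the six-membered ring and the cyclopropyl group on it. The drawing also marks C3, C5 and C6 as stereocentres.

As drawn, from left to right, this step is an intramolecular Diels-Alder reaction.

Two conventions come in here. One: the setting, unless another is named: electronic energy, B3LYP-D3(BJ)/def2-SVP, the gas phase, with a barrier measured from the minimum at the reactant end of the path. The other: by bond order is meant the Wiberg bond order in the IAO basis.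

Watch the carbon pairs C6 with C3 and C5 with C7 along the path: the point at 24% of the stretch of the path in which the bonds change has an electronic energy at B3LYP-D3(BJ)/def2-SVP in the gas phase of 15.5 kcal/mol above the minimum at the reactant end of the path, with 2.43 Å for C6-C3 (bond order 0.13), 2.52 Å for C5-C7 (0.12).

Where does the transition state lie? The transition state lies at 48% of the stretch of the path in which the bonds change.

How high does it stand? The calculation gives a 21.0 kcal/mol barrier above the minimum at the reactant end of the path, in electronic energy at B3LYP-D3(BJ)/def2-SVP in the gas phase, with a 24.9 kcal/mol barrier above the minimum at the reactant end of the path, in electronic energy at ωB97M-V/def2-TZVP//B3LYP-D3(BJ)/def2-SVP in the gas phase right beside it.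

How far have the two forming bonds come at that saddle point? The two forming bonds have made 38% of their change in bond order at the transition state, on average: by that measure (under 40% early, over 60% late) it is early; where it lies on the way, in per cent of the stretch, is another measure.

The path runs in one stage. The two rings meet at C6-C3, and at the saddle point the ring fusion is trans.

Turn again to C6-C3 and C5-C7: the point at 76% of the stretch of the path in which the bonds change has an electronic energy at B3LYP-D3(BJ)/def2-SVP in the gas phase of 5.4 kcal/mol above the minimum at the reactant end of the path, with 1.85 Å for C6-C3 (bond order 0.79), 1.97 Å for C5-C7 (0.78).

Mind that the point at 76% of that stretch is not the path's end: its energy stands 37.6 kcal/mol above the minimum at the product end of the path. The step as a whole comes with a reaction energy that comes to -32.2 kcal/mol between the minima at the two ends of the path, in electronic energy at B3LYP-D3(BJ)/def2-SVP in the gas phase.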